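The forecaster could see the structures, the bonds that change and the question asked. It could see no number from the calculation. I start where it started, with the step as drawn: `c1(Nc2cccc(c2)C(F)(F)F)nccn[c:4]1[O-:2].[CH3:3][Cl:9]>>n1ccnc(Nc2cc(C(F)(F)F)ccc2)[c:4]1[O:2][CH3:3].[Cl-:9]`

In kind, the step is a displacement of halide from an alkyl halide by an aryloxide.

I read the labels one at a time. O2 carries the negative charge. O2 sits on C4. That carbon belongs to a ring of six atoms with two nitrogens in it. An amino nitrogen joins this ring to a second ring, which bears the trifluoromethyl group. C3 is the methyl carbon, and it is bonded to Cl9. O2-C3 forms. C3-Cl9 breaks. That much is fixed by the drawing, and I commit to it.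

Now the forecaster's reasoning, in its order. The forecaster reasoned that ion-dipole attraction between the anion and the polar chloromethane would pull the saddle point down. The forecaster judged this oxygen anion a weak nucleophile. It reasoned that the electron-poor ring should spread the charge of O2. It thought that the amino hydrogen and the ring with the trifluoromethyl group would stabilise the anion further. It argued that the large framework should offset this only partly. The forecaster concluded that the saddle point should lie above the separate molecules. The forecaster inferred that a stabilised anion should give a transition state central to somewhat late. It expected a stretched C3-Cl9 bond and a long O2-C3 contact at the transition state.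

I turn to the calculation now.

The energies and structures were computed with OrbMol v2, which is a neural network potential.

Barriers start from the isolated molecules, as gas-phase electronic energy, except where stated.

How high is the climb? The calculation finds a barrier of 9.2 kcal/mol. One starting conformer lies behind the barrier.

The blind guess of 7.0 kcal/mol for the barrier came out 2.2 kcal/mol too low.

I move on to the geometry around C3. The saddle point has O2-C3-Cl9 at 175° at the saddle.

Next I need the bonds themselves.

Charges and Wiberg bond orders are those of GFN2-xTB.

The saddle point carries a bond order of 0.40 for O2-C3 at the transition state and a bond order of 0.46 for C3-Cl9. The link from O2 into the ring shows a bond order of 1.33 for O2-C4.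

Now the distances, one bond at a time. I begin with the new bond to oxygen. The product has O2-C3 at 1.42 Å at the end of the path. At the transition state I find O2-C3 of length 1.95 Å at the saddle point.

The forecast of 1.98 Å for O2-C3 lay 0.03 Å too long.

The bond to chlorine remains. The reactant side has C3-Cl9 at 1.81 Å at the path's reactant end. The computed saddle point shows C3-Cl9 at 2.30 Å in the transition structure.

The guess of 2.17 Å for C3-Cl9 turned out 0.13 Å too short. The potential aims to copy ωB97M-V/def2-TZVPD.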